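`CC(=O)O/[CH:2]=[CH:7]/[CH:1]=[CH2:3].C=C[CH:8]=[O:9]>>C=C[C@@H:8]1[C@@H:2](OC(C)=O)[CH:7]=[CH:1][CH2:3][O:9]1`

As drawn, a butadiene bearing an acetoxy group at one terminus meets an enal through the aldehyde group, whose vinyl group stays untouched. Two bonds form, C2-C8 and C3-O9, and a ring of six atoms closes in the product, a dihydropyran that carries the vinyl and acetoxy groups on neighbouring carbons.

For the aldehyde and the diene, where the path begins, the two partners lie side by side in one complex.

The IAO charges on the labelled atoms, at B3LYP-D3(BJ)/def2-SVP, in e, each at the reactant end of the path, at the transition state and at the product end: C2 0.04, 0.03, 0.07; C7 -0.17, -0.12, -0.15; C1 -0.13, -0.19, -0.16; C3 -0.29, -0.12, -0.04; C8 0.25, 0.14, 0.09; O9 -0.38, -0.41, -0.39.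

C8 is the carbonyl carbon of the enal, placed between the vinyl group and O9; on the way to the transition state C8 has become more negative by 0.11 e: the largest such shift among the labelled atoms.

C3 is the unsubstituted methylene end of the diene, the terminus opposite the acetoxy group, and in the product it is the ring carbon next to O9; on the way to the transition state C3 has become more positive by 0.17 e: the largest such shift among the labelled atoms.

Most of the shift in charge on the labelled atoms is done by the transition state.

Again reactant end, transition state, product end of the path: the Wiberg orders (IAO basis, at B3LYP-D3(BJ)/def2-SVP) of the bonds that change: C2-C8 0.01, 0.38, 0.95; C3-O9 0.01, 0.46, 0.97; C7-C1 1.10, 1.46, 1.91; C2-C7 1.79, 1.37, 1.01; C1-C3 1.90, 1.39, 1.02; C8-O9 1.86, 1.38, 0.95.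

Over the bonds that form or break (C2-C8 and C3-O9), and not over those that only change their order, the synchronicity at the transition state comes to 0.92; at 1 all of them would have gone through the same share of their change in bond order.

Reactant end of the path, transition state, product end: in that order, the sum of the Wiberg orders of the changing bonds that end at one atom: C8 (C2-C8 and C8-O9): 1.87, 1.76, 1.90, the transition state's the lowest of the three; C3 (C3-O9 and C1-C3): 1.91, 1.85, 1.99, the transition state's neither the lowest nor the highest of the three by as much as 0.10.

The exo transition state, in which the reacting atoms form a ring of six atoms, closes the carbon-carbon and the carbon-oxygen bond in the same step, and for it the calculation gives a barrier in electronic energy above the separated molecules at ωB97M-V/def2-TZVP//B3LYP-D3(BJ)/def2-SVP in the gas phase that comes to 27.4 kcal/mol.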